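How high is the barrier for this step? Turn to the drawing: `CS[C@@H]1S[C@H](C(=O)c2ccc(Cl)cc2)[C@H]2CCC[C:3](=[O:4])[C@@H]12.[IrH+:1]<-1<-2<-3<-45(<-[NH2:7]CC[N:5]5S(=O)(c5ccc(cc5)C)=O)<-[c]5([c]4([c]1([c-]2([c]53C)C)C)C)C>>CS[C@@H]1S[C@H](C(=O)c2ccc(Cl)cc2)[C@H]2CCC[C@@H:3]([OH:4])[C@@H]12.[Ir+:1]1<-2<-3<-4<-5([N:5](CC[NH:7]1)S(=O)(c1ccc(C)cc1)=O)<-[c-]1([c]5([c]4([c]2(C)[c]13C)C)C)C`. What happens here is the reduction of a carbonyl group by an iridium hydride and the amine bound beside it. The ketone C3-O4 sits in a carbon ring fused to a ring holding sulfur, and that second ring carries a methylthio group and a chlorobenzoyl group. Ir1 holds H1 and is bonded to N7, which holds H7, and to N5, which carries the sulfonyl group. The ligands of Ir1 at the start include pentamethylcyclopentadienyl and a tosylated ethylenediamine. Behind the structures and energies stands a neural network potential named OrbMol v2. As drawn, C3-H1 and O4-H7 form, and Ir1-H1 and N7-H7 break. The whole is neutral, as the charges drawn on the metal and on its ring cancel, and the two drawn molecules form one complex at the start and at the end.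

The forecaster saw the drawing, the kind of step, the method and a note on the starting form, but no number. The forecaster read the hydride H1 on Ir1 and the acidic proton H7 on N7 as a pair for a concerted outer-sphere delivery to the ketone, with the hydride leading and the proton lagging a little as O4 drew it from N7. It took the electron-rich methylated ring to make the hydride strongly donating and the sulfonyl group on N5 to acidify H7, while N5 and N7 could donate into the vacated metal site and spare the amido product a heavy penalty. It judged the ketone only moderately electrophilic, as an aliphatic ring carbonyl without conjugation, and thought the crowded neighbouring ring carbon would raise the barrier a little. A hydrogen bond from N7 to O4 at the start, it reasoned, would lower that minimum yet pre-organise the step, leaving a modest electronic barrier. It weighed the carbon-oxygen pi bond, the metal hydride bond and the nitrogen-hydrogen bond against the new carbon-hydrogen and oxygen-hydrogen bonds, found them near balance, and let the hydrogen bond from the alcohol to the amido centre tip the step slightly downhill. It pictured a fairly early to central saddle point, with C3 and H1 still well apart and Ir1-H1 stretched only a little.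

OrbMol v2 aims to copy ωB97M-V/def2-TZVPD, and a small network trained at that level on similar steps corrected its electronic energies. Zero-point energy is missing from the electronic energies, while a hydrogen moves in this step. Energies are gas-phase electronic energy, counted from the starting form. The calculation returns a barrier of 24.9 kcal/mol. Only one starting conformer and arrangement of the partners was followed. On the barrier the forecaster gave 11.0 kcal/mol, which is 13.9 kcal/mol too low. Counted from the start, the final form is 8.8 kcal/mol higher. The final form faces an activation barrier of 16.1 kcal/mol for the way back. On end minus start the forecaster named -3.0 kcal/mol, which is 11.8 kcal/mol too low.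

The hydride still bridges metal and carbon at the transition state, nearer to carbon, while the proton is on the move. In the reactant form Ir1-H1 is 1.59 Å, at the saddle point 1.93 Å. The guess for Ir1-H1 at the transition state, 1.73 Å, ended up 0.20 Å too short. C3-H1 passes from 1.24 Å at the saddle point to 1.10 Å in the product form. For C3-H1 in the transition state the guess came to 1.55 Å, 0.31 Å too long. N7-H7 runs from 1.02 Å in the reactant form to 1.16 Å in the transition state. O4-H7 is 0.98 Å in the product form, and no length is given for O4-H7 at the transition state, where the method is less sure. The angle Ir1-H1-C3 measures 154° at the saddle, and at the transition state the angle N7-H7-O4 comes to 165°. O4-C3 is 1.22 Å in the reactant form, 1.33 Å at the saddle and 1.42 Å in the product form. At the saddle point Ir1-N7 stands at 2.10 Å; it is 2.15 Å in the reactant form and 1.99 Å in the product form, and Ir1-N5 measures 2.08 Å in the transition state, against 2.13 Å in the reactant form and 2.00 Å in the product form.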